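`C[C:2]([CH:6]=[CH2:8])=[CH2:7].C/[N:9]=[CH:3]/C1OCCO1`

Let us start with what sits on the reacting atoms. On the diene, a methyl group stands on C2, right next to the methylene end C7, and the other methylene end, C8, lies beyond C6. On the imine, N9 carries a methyl group, and C3 carries a five-membered ring with two oxygen atoms. Here is the whole step on the board: `C[C:2]([CH:6]=[CH2:8])=[CH2:7].C/[N:9]=[CH:3]/C1OCCO1>>C[C:2]1=[CH:6][CH2:8][N:9](C)[C@H:3](C2OCCO2)[CH2:7]1`.

The step drawn here, read from left to right, is a hetero-Diels-Alder reaction of a diene with a heterodienophile.

Reading the drawing, C7-C3 forms and C8-N9 forms. C3-N9 drops to a single bond, C7-C2 drops to a single bond, C6-C8 drops to a single bond, and C2-C6 rises to a double bond. At the transition state the reacting atoms form a ring of six atoms, endo.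

What would we say from the structures alone? The forecaster reasoned that a neutral imine should be a poor dienophile. It thought the acetal only mildly withdrawing. The diene would also have to pay some energy to reach its s-cis arrangement. The forecaster concluded that the barrier would exceed that of an activated partner. For the overall change, the forecaster reasoned that two pi bonds would give way to two sigma bonds. It expected a clearly exothermic step.

One convention for the board: unless the sentence names something else, read every energy as electronic energy at ωB97M-V/def2-TZVP on geometries from B3LYP-D3(BJ)/def2-SVP in the gas phase and every barrier as measured from the separated molecules. The calculation finds a barrier of 25.2 kcal/mol in electronic energy above the separated molecules at ωB97M-V/def2-TZVP//B3LYP-D3(BJ)/def2-SVP in the gas phase.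

The blind forecast of 28.0 kcal/mol for the barrier in electronic energy above the separated molecules at ωB97M-V/def2-TZVP//B3LYP-D3(BJ)/def2-SVP in the gas phase was 2.8 kcal/mol too high.

Now we walk through the kinds of energy at this same saddle point. Next on the board comes a barrier of 27.2 kcal/mol in electronic energy with zero-point energy above the separated molecules at ωB97M-V/def2-TZVP//B3LYP-D3(BJ)/def2-SVP in the gas phase. Beside it we write a barrier of 26.2 kcal/mol in enthalpy above the separated molecules at ωB97M-V/def2-TZVP//B3LYP-D3(BJ)/def2-SVP in the gas phase. The harmonic treatment then yields a barrier of 41.6 kcal/mol in free energy (harmonic, 1 atm) above the separated molecules at ωB97M-V/def2-TZVP//B3LYP-D3(BJ)/def2-SVP in the gas phase. Treating the low modes after Grimme, we arrive at a barrier of 41.5 kcal/mol in free energy (low modes after Grimme, 1 atm) above the separated molecules at ωB97M-V/def2-TZVP//B3LYP-D3(BJ)/def2-SVP in the gas phase.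

A standard state is the reference at which each species is counted: a fixed pressure for a gas, a fixed molarity for a dissolved species.

With that change of reference, we have a barrier of 39.7 kcal/mol in free energy (harmonic, 1 M) above the separated molecules at ωB97M-V/def2-TZVP//B3LYP-D3(BJ)/def2-SVP in the gas phase. Its partner on the board is a barrier of 39.6 kcal/mol in free energy (low modes after Grimme, 1 M) above the separated molecules at ωB97M-V/def2-TZVP//B3LYP-D3(BJ)/def2-SVP in the gas phase.

Where does the step lead? The path has a -32.0 kcal/mol reaction energy in electronic energy between the minima at the two ends of the path at ωB97M-V/def2-TZVP//B3LYP-D3(BJ)/def2-SVP in the gas phase. Its minima also carry a -32.5 kcal/mol reaction energy in electronic energy between the minima at the two ends of the path at B3LYP-D3(BJ)/def2-SVP in the gas phase. The two sides show a -35.6 kcal/mol reaction energy in electronic energy between the separate, relaxed molecules of the two sides at ωB97M-V/def2-TZVP//B3LYP-D3(BJ)/def2-SVP in the gas phase.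

The blind forecast of -28.0 kcal/mol for the reaction energy in electronic energy between the separate, relaxed molecules of the two sides at ωB97M-V/def2-TZVP//B3LYP-D3(BJ)/def2-SVP in the gas phase was 7.6 kcal/mol too high.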